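Question: for the addition of `[N-:7]=[N+:8]=[O:2]` to `CC(=O)O[C:9]1=[CH:4]CCCC1`, what does "the barrier" mean, and which numbers may carry that name?

The bonds change inside a ring of five reacting atoms: O2, N8 and N7 of the three-atom partner, C4 and C9 of the alkene carbons. O2-C9 forms and N7-C4 forms, and both new bonds close in the same step. C9-C4 drops to a single bond, and so does N8-O2. C9 carries the acetoxy group, C4 a hydrogen. The product `CC(=O)O[C@:9]12CCCC[C@H:4]1[N:7]=[N:8][O:2]2` holds the new ring joined to the carbocycle along the C9-C4 edge. All of this passes through one saddle point. How high does that point lie, in which kind of energy, and above what?

An answer needs a convention before any number: the level is ωB97M-V/def2-TZVP//B3LYP-D3(BJ)/def2-SVP in the gas phase and the energies are given in electronic energy, unless something else is named; a barrier is counted from the separated molecules. Under this convention the calculation gives a 30.5 kcal/mol barrier in electronic energy above the separated molecules at ωB97M-V/def2-TZVP//B3LYP-D3(BJ)/def2-SVP in the gas phase.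

Now the kind of energy is varied while the starting point stays. With the vibrational ground level included, the result is a 31.2 kcal/mol barrier in electronic energy with zero-point energy above the separated molecules at ωB97M-V/def2-TZVP//B3LYP-D3(BJ)/def2-SVP in the gas phase. The thermal step comes next, and the computed value is a 30.4 kcal/mol barrier in enthalpy above the separated molecules at ωB97M-V/def2-TZVP//B3LYP-D3(BJ)/def2-SVP in the gas phase. The free energy of activation is the difference in free energy between the saddle point and the chosen starting point, and it is the quantity that enters the rate constant. For this step it comes out as a 42.6 kcal/mol barrier in free energy (harmonic, 1 atm) above the separated molecules at ωB97M-V/def2-TZVP//B3LYP-D3(BJ)/def2-SVP in the gas phase. On the level of the geometry, going from electronic energy to free energy (harmonic, 1 atm) at B3LYP-D3(BJ)/def2-SVP in the gas phase raises the barrier, counted from the separated molecules, by 12.2 kcal/mol. How are the softest vibrations treated? With the other treatment the saddle point stands at a 42.8 kcal/mol barrier in free energy (low modes after Grimme, 1 atm) above the separated molecules at ωB97M-V/def2-TZVP//B3LYP-D3(BJ)/def2-SVP in the gas phase. Which standard state is meant? Changing it for the harmonic treatment leads to a 40.8 kcal/mol barrier in free energy (harmonic, 1 M) above the separated molecules at ωB97M-V/def2-TZVP//B3LYP-D3(BJ)/def2-SVP in the gas phase.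

Last, the starting point of the count. What does the same saddle point cost when the count begins where the two partners have already met? The bare energy yields a 34.3 kcal/mol barrier in electronic energy above the complex of the two partners at ωB97M-V/def2-TZVP//B3LYP-D3(BJ)/def2-SVP in the gas phase. In free energy the optimised structures give a 37.2 kcal/mol barrier in free energy (harmonic, 1 atm) above the complex of the two partners at ωB97M-V/def2-TZVP//B3LYP-D3(BJ)/def2-SVP in the gas phase. How far apart do the two zeros lie on the level of the geometry? There, counted from the complex of the two partners the barrier in electronic energy at B3LYP-D3(BJ)/def2-SVP in the gas phase is 5.9 kcal/mol higher than counted from the separated molecules. Keep basis-set superposition in mind: with a double-zeta basis, partners that sit close use each other's basis functions, so the complex and the saddle point both come out a few kcal/mol too low relative to the separated molecules.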